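In `C(C[N:8](CC)CC)N(N)c1nc2c(o1)cccc2.[CH3:2][Br:9]>>c12c(cccc2)nc(N(CC[N+:8](CC)([CH3:2])CC)N)o1.[Br-:9]` I need two bond changes: N8-C2 forms and C2-Br9 breaks. What happens here is a substitution of halide by a tertiary amine. Now I read the structures. N8 carries two ethyl groups and a two-carbon chain to the nitrogen that bears the ring. In the reactant N8 is neutral and has three carbon neighbours. In the product N8 has four carbon neighbours and a formal positive charge, and Br9 is a bromide anion. One saddle point stands between these two pictures. How high is it? In which kind of energy do I state it? From which zero do I count it?

I commit to one convention: numbers mean gas-phase electronic energy, counted from the separated molecules, except where stated. Behind both energies and geometries stands OrbMol v2, a neural network potential. My base figure for this step is a 22.0 kcal/mol barrier in electronic energy above the isolated molecules. The path began from a single initial conformer.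

Now I change the kind of energy. I leave bare electronic energy and go to free energy. Treating low modes after Grimme places the entropy of each vibration between that of a harmonic oscillator and that of a free rotor, closer to the rotor the softer the vibration, while zero-point energy and enthalpy stay harmonic. Free energy (Grimme's treatment of low modes, 1 atm and 298 K) instead of electronic energy lifts the barrier counted from the separate molecules by 13.2 kcal/mol. The saddle point then stands at a 35.2 kcal/mol barrier in free energy above the separated molecules.

Next question: which zero? Two partners give me two: the separated molecules, or the pair bound to each other. I go back to electronic energy. Counting from the partners' complex instead of the separate molecules puts 2.9 kcal/mol on the electronic barrier. I note a 24.9 kcal/mol barrier in electronic energy above the complex of the two partners. I turn to free energy once more and write down a 28.0 kcal/mol barrier in free energy above the two partners' complex. The potential stands in for ωB97M-V/def2-TZVPD.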